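The forecaster saw the structures of one step and the bonds that change in it, and it saw no number from the calculation. The step as drawn is `C[S:8][O:2][C@@H:1](c1ccc(C#N)cc1)[C:5]#[CH:9]>>C[S@@:8]([CH:9]=[C:5]=[CH:1]c1ccc(C#N)cc1)=[O:2]`.

The step drawn here, read from left to right, is a [2,3]-sigmatropic rearrangement of a propargylic sulfenate to an allenyl sulfoxide.

What can be read from the drawing? On the left, C1 carries an aryl ring with a cyano group, the oxygen O2 and an alkyne unit in which C5 is triple-bonded to the terminal carbon C9. O2 is joined to S8, and S8 carries a methyl group. On the right, S8 is bonded to C9 and doubly bonded to O2, while C9, C5 and C1 make up the allene. So C9-S8 forms and C1-O2 breaks in the same step. C5-C1 rises to a double bond, O2-S8 rises to a double bond, and C9-C5 drops from a triple to a double bond.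

How high should the barrier be? The forecaster reasoned that the step would have a large driving force. The forecaster argued that a weak sulfur-oxygen single bond would become a strong sulfoxide bond. The forecaster argued that the alkyne would become an allene conjugated with the aryl ring. The forecaster thought the aryl ring on C1 would help the step a little. The forecaster reasoned that the cyano group would blunt that help. The forecaster inferred a figure for the barrier from these points.

How long should the two changing bonds be at the transition state? The forecaster pictured a five-membered ring of S8, O2, C1, C5 and C9. The forecaster expected C1-O2 to be stretched past its normal length and to be still unbroken. The forecaster reasoned that sulfur would form a long bond to C9 and that its attack would be just beginning.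

Where should the transition state lie on the path? The forecaster concluded that it would lie early, going by the barrier, the driving force and the long forming bond.

How high is the climb in the calculation? Unless the sentence names something else, read every energy as electronic energy at PBE0-D3(BJ)/def2-TZVP on geometries from B3LYP-D3(BJ)/def2-SVP in the gas phase and every barrier as measured from the minimum at the reactant end of the path. The balance of the step is a -13.3 kcal/mol reaction energy in electronic energy between the minima at the two ends of the path at PBE0-D3(BJ)/def2-TZVP//B3LYP-D3(BJ)/def2-SVP in the gas phase. The step has a barrier that comes to 14.6 kcal/mol in electronic energy above the minimum at the reactant end of the path at PBE0-D3(BJ)/def2-TZVP//B3LYP-D3(BJ)/def2-SVP in the gas phase. The blind forecast of 16.0 kcal/mol for the barrier in electronic energy above the minimum at the reactant end of the path at PBE0-D3(BJ)/def2-TZVP//B3LYP-D3(BJ)/def2-SVP in the gas phase came out 1.4 kcal/mol too high, which counts as a hit.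

What kind of path joins the two ends? The path runs in one stage, through a saddle point with a single imaginary frequency of 219i cm-1.

How far do the two bonds stretch? The path opens with C1-O2 measuring 1.43 Å at the reactant end of the path. The optimised structure then has C1-O2 measuring 1.95 Å at the transition state. The forecast of 2.00 Å for C1-O2 came out 0.05 Å too long, which counts as a hit. For the new bond, the path ends with C9-S8 measuring 1.85 Å at the product end of the path. On the way there it passes through C9-S8 measuring 2.60 Å at the transition state. The forecast of 2.40 Å for C9-S8 came out 0.20 Å too short.

What happens to the charges on sulfur and oxygen? The bond orders are of Wiberg's kind, in the IAO basis and the charges are IAO charges, at B3LYP-D3(BJ)/def2-SVP. Sulfur starts from S8 with a charge of 0.33 e at the reactant end of the path and moves on to S8 with a charge of 0.62 e at the transition state. Oxygen goes from O2 with a charge of -0.50 e at the reactant end of the path to O2 with a charge of -0.64 e at the transition state.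

How far have the bonds come at the saddle point? The two drawn bonds stand at a C9-S8 bond order of 0.23 and a C1-O2 bond order of 0.43. Around the ring come a C5-C1 bond order of 1.31, an O2-S8 bond order of 1.14 and a C9-C5 bond order of 2.54. C9-S8 stands at 29% of its change in bond order, and C1-O2 stands at 55% of its change in bond order. The two forming and breaking bonds have made 42% of their change in bond order on average, with a synchronicity of 0.69 at the transition state. The blind forecast that the transition state would be early does not hold: the transition state is central. On the same geometries the more reliable ωB97M-V/def2-TZVP gives this step a reaction energy of -6.3 kcal/mol. ωB97M-V/def2-TZVP also gives this step a barrier of 21.9 kcal/mol, though it may overshoot there.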